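`C/[C:2](=[N:9]\c1ccc(Cl)cc1)[O:4][c:1]1ccccc1`

Study notes, imidate to amide. What sits where: C2 carries a methyl group, is double-bonded to N9 and single-bonded to O4. N9 holds a phenyl ring with a chlorine para to the nitrogen. O4 holds an unsubstituted phenyl ring, and C1 is the carbon of that ring attached to O4. So the atoms C1, O4, C2 and N9 make a chain running from the unsubstituted ring to the nitrogen, and the methyl group stands on the middle of that chain, on C2.

The reaction as drawn: `C/[C:2](=[N:9]\c1ccc(Cl)cc1)[O:4][c:1]1ccccc1>>C[C:2]([N:9](c1ccc(Cl)cc1)[c:1]1ccccc1)=[O:4]`.

Reading across the arrow, nothing enters and nothing leaves: the two sides are isomers. The unsubstituted phenyl ring starts on O4 and ends on N9, so the nitrogen of the product holds both rings and the carbon C2. O4 starts with two neighbours and ends with one, as the oxygen of a carbonyl group. The chlorinated ring stays on N9 and the methyl group stays on C2, so neither of them changes its neighbour. The chlorine stays on its ring too. On the right the drawn structure is a tertiary amide with two different aryl groups on the nitrogen. One bond forms and one bond breaks, and the two bonds between C2 and its heteroatoms swap their drawn orders.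

So the question for the notes is simple: how high is the saddle point for carrying that phenyl ring from oxygen to nitrogen, and how far does its height differ from one setting of the calculation to the next?

Each number in a solvent rests on single points at the gas-phase geometries, in electronic energy at B3LYP-D3(BJ)/def2-SVP, and is set against the gas phase; the barrier is counted from the minimum at the reactant end of the path; up to 0.5 kcal/mol counts as about the same.

The calculation gives this step a barrier of 42.0 kcal/mol in the gas phase.

In the conductor-like model acetonitrile lowers the barrier by 1.2 kcal/mol and toluene lowers it by 0.6 kcal/mol.

In SMD acetonitrile lowers the barrier by 1.7 kcal/mol and toluene lowers it by 1.1 kcal/mol.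

Which of the two continuum models is used, the conductor-like one or SMD, moves the barrier by no more than 0.5 kcal/mol for either solvent.

Charges are IAO charges.

C1 is the ring carbon of the phenyl group, O4 the oxygen, C2 the carbon bearing the methyl group and N9 the nitrogen; C1-N9 forms, C1-O4 breaks, O4-C2 rises to a double bond and C2-N9 drops to a single bond.

The labelled atoms bear about as much charge, whatever its sign, at the transition state as at the reactant end of the path.

In every 100 steps computed alike whose labelled atoms bear about as much charge, signs aside, at the transition state, acetonitrile in the conductor-like model lowers the barrier in 46, raises it in 18 and leaves it about the same in 36: this step belongs to the 46 with the lower barrier; in SMD acetonitrile lowers this step's barrier.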